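The forecaster could see the structures and the bonds that change; it could see no number of the calculation, neither energy nor length nor bond order. The step as drawn is `C[CH:2]([CH3:8])[S@@:1](C)=[N:4]C(=O)C(F)F>>C[CH:2]=[CH2:8].C[S:1][NH:4]C(=O)C(F)F`.

As drawn, from left to right, this step is a syn elimination of a sulfilimine over five centres, the nitrogen taking the beta hydrogen, giving an alkene and a sulfenamide.

What do the structures themselves show? S1 carries a methyl group, the isopropyl carbon C2 and N4, and N4 carries an acyl group with two fluorines on its alpha carbon. C8 is one of the two methyl carbons on C2, and H8 is bonded to C8. As drawn, H8-N4 forms, while H8-C8 and C2-S1 break. The products are the alkene `[CH2:8]=[CH:2]C` and the sulfenamide `C[S:1][NH:4]C(=O)C(F)F`, in which S1 keeps its methyl group and N4 carries the former H8.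

How high should the barrier be? The forecaster reasoned that the two fluorines would draw electron density from the acyl group and make N4 a weaker base. It expected the transfer of H8 to be somewhat harder on that account. The forecaster thought that the nitrogen on sulfur would still be well placed to reach H8. It reasoned that the departing sulfenamide would be a reasonably good leaving group, stabilised by conjugation with the carbonyl. The forecaster judged that the terminal alkene would gain no extra stabilisation, and that the methyl group on C2 would help the developing double bond modestly. The forecaster concluded that these opposing effects would leave the barrier at one settled figure.

What should the transition state look like? The forecaster pictured H8 roughly midway between C8 and N4. It guessed one length for H8-C8 and one for H8-N4. The forecaster reasoned that bond breaking and bond making would be comparably advanced, and that the step would be mildly exothermic at best. It concluded that the transition state would be central.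

How high does the calculation place the barrier? Energies are given in electronic energy at M06-2X/def2-TZVP//B3LYP-D3(BJ)/def2-SVP in the gas phase and a barrier is counted from the minimum at the reactant end of the path, unless something else is named. In the calculation, keeping the structures of the saddle point and of the minima on both sides as B3LYP-D3(BJ)/def2-SVP gave them, the barrier in electronic energy above the minimum at the reactant end of the path in the gas phase is 21.5 kcal/mol at B3LYP-D3(BJ)/def2-SVP, 27.1 kcal/mol at B3LYP-D3(BJ)/def2-TZVP, 24.1 kcal/mol at PBE0-D3(BJ)/def2-SVP, 32.6 kcal/mol at ωB97X-D/def2-TZVP and 32.7 kcal/mol at M06-2X/def2-TZVP. The blind forecast of 27.0 kcal/mol for the barrier in electronic energy above the minimum at the reactant end of the path at M06-2X/def2-TZVP//B3LYP-D3(BJ)/def2-SVP in the gas phase lies 5.7 kcal/mol under the calculated value.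

Where does H8 stand between C8 and N4? On the carbon side the path opens with H8-C8 measuring 1.10 Å at the reactant end of the path. The optimised transition state has H8-C8 measuring 1.26 Å at the transition state. The forecast of 1.38 Å for H8-C8 is 0.12 Å longer than the calculated value.

And on the nitrogen side? The path closes with H8-N4 measuring 1.02 Å at the product end of the path. The computed transition state has H8-N4 measuring 1.45 Å at the transition state. The forecast of 1.32 Å for H8-N4 is 0.13 Å shorter than the calculated value.

What of the bond to sulfur? The path opens with C2-S1 measuring 1.85 Å at the reactant end of the path, and the transition state has C2-S1 measuring 2.48 Å at the transition state.

Where does the charge go along the way? By bond order is meant the Wiberg bond order in the IAO basis, by charge the IAO charge, at B3LYP-D3(BJ)/def2-SVP. The path opens with a charge of 0.85 e on S1 at the reactant end of the path, and the transition state brings a charge of 0.49 e on S1 at the transition state. On the nitrogen, the same two points give a charge of -0.66 e on N4 at the reactant end of the path and a charge of -0.53 e on N4 at the transition state. C2, for its part, shows a charge of -0.17 e on C2 at the reactant end of the path and a charge of -0.04 e on C2 at the transition state.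

How far has each bond come at the transition state? The structure carries a bond order of 0.33 for H8-N4, a bond order of 0.56 for H8-C8 and a bond order of 0.41 for C2-S1. The bond order of C2-S1 at the transition state, 0.41, is smaller than that of H8-C8, 0.56. Between the two carbons stands a bond order of 1.33 for C8-C2 at the transition state. Measured against the whole path, H8-N4 stands at 37% of its change in bond order, and H8-C8 stands at 41% of its change in bond order. For the sulfur bond, C2-S1 stands at 55% of its change in bond order. At the transition state, H8-C8 and H8-N4 are about equally far along, and C2-S1 is further along than H8-N4 at the transition state. The path runs in one stage, and along the path H8-C8 and H8-N4 change together.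

What, then, is the look of the transition state? The three forming and breaking bonds have made 45% of their change in bond order on average at the transition state, and the blind forecast that the transition state would be central holds: the transition state is central.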